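Let us put the step on the board: `CO[B:6](OC)[CH2:1]/[CH:7]=[CH:5]/c1cccc(F)c1>>CO[B:6](OC)[C@@H:5](c1cccc(F)c1)[CH:7]=[CH2:1]`. B6 carries two methoxy groups and sits on the methylene carbon C1. C1 is joined to C7, and C7 is double-bonded to C5. C5 bears a hydrogen and a phenyl ring, with a fluorine meta to C5 on that ring. On the right of the arrow, B6 sits on C5, which keeps its ring, and C1 is now a terminal methylene end.

As drawn, from left to right, this step is a 1,3-borotropic shift of an allylboron compound.

Reading the two sides against each other, B6-C5 forms and B6-C1 breaks. C1-C7 rises to a double bond and C7-C5 drops to a single bond. The saddle point and the minima on both sides are optimised at B3LYP-D3(BJ)/def2-SVP, and each other level we look at is a single point on those geometries. So we have three questions for the board. How high is the barrier at the geometry's own level? What do the single points give for this same saddle point? And how far does each of them stand from the geometry's own number?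

Barriers are counted from the reactant at its lowest located minimum; unless something else is named they are given in electronic energy, in the gas phase, at B3LYP-D3(BJ)/def2-SVP. We start with the geometry's own level, where the calculation finds a barrier in electronic energy above the reactant at its lowest located minimum at B3LYP-D3(BJ)/def2-SVP in the gas phase that comes to 42.8 kcal/mol. One single point on those geometries brings a barrier in electronic energy above the reactant at its lowest located minimum at M06-2X/6-31G(d)//B3LYP-D3(BJ)/def2-SVP in the gas phase that comes to 39.1 kcal/mol. The other single point brings a barrier in electronic energy above the reactant at its lowest located minimum at PBE0-D3(BJ)/def2-SVP//B3LYP-D3(BJ)/def2-SVP in the gas phase that comes to 38.3 kcal/mol.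

Now we turn from the saddle point to the two ends of the step. For the molecules on the left and the right of the arrow, the optimisation level has a reaction energy of 5.7 kcal/mol in electronic energy between the separate, relaxed molecules of the two sides at B3LYP-D3(BJ)/def2-SVP in the gas phase. The single points, in the same sequence, supply a reaction energy of 5.0 kcal/mol in electronic energy between the separate, relaxed molecules of the two sides at M06-2X/6-31G(d)//B3LYP-D3(BJ)/def2-SVP in the gas phase. Beside it stands a reaction energy of 5.9 kcal/mol in electronic energy between the separate, relaxed molecules of the two sides at PBE0-D3(BJ)/def2-SVP//B3LYP-D3(BJ)/def2-SVP in the gas phase.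

What separates each single point from the geometry's own level at the saddle point? In electronic energy in the gas phase, the change from B3LYP-D3(BJ)/def2-SVP to M06-2X/6-31G(d)//B3LYP-D3(BJ)/def2-SVP lowers the barrier, counted from the reactant at its lowest located minimum, by 3.7 kcal/mol. And for the other single point, in electronic energy in the gas phase, the change from B3LYP-D3(BJ)/def2-SVP to PBE0-D3(BJ)/def2-SVP//B3LYP-D3(BJ)/def2-SVP lowers the barrier, counted from the reactant at its lowest located minimum, by 4.5 kcal/mol.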